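`C[C:7]1(C)[C:9](=O)[O:8][C@H:4]1C1CCC1`

Which bonds have to be made and broken among C7, C9, O8 and C4? Read them off the reaction as drawn: `C[C:7]1(C)[C:9](=O)[O:8][C@H:4]1C1CCC1>>C[C:7](C)=[CH:4]C1CCC1.O=[C:9]=[O:8]`. As drawn, from left to right, this step is a loss of carbon dioxide from a beta-lactone ([2+2] cycloreversion to an alkene). Start on the left, with the reactant `C[C:7]1(C)[C:9](=O)[O:8][C@H:4]1C1CCC1`. You have a four-membered ring there, made of C7, C9, O8 and C4. What does each ring atom carry? C7 bears two methyl groups. C9 is the carbonyl carbon, double-bonded to an oxygen outside the ring and singly bonded to the ring oxygen O8. C4 carries one hydrogen and a cyclobutyl group, and it is the one stereocentre drawn. Now the changes. C7-C9 breaks and C4-O8 breaks, two bonds in all, and no atom pair that was apart on the left is joined on the right. What becomes of the two ring bonds that remain? C7-C4 rises to a double bond, and you arrive at the alkene `C[C:7](C)=[CH:4]C1CCC1`, where C4 is an alkene carbon and no stereocentre. O8-C9 rises to a double bond, and C9 stands between two oxygens in `O=C=O`. The barriers told here are electronic energies, all at B3LYP-D3(BJ)/def2-SVP; nothing was optimised in a solvent model: the gas-phase geometries are kept, and the energy in such a model is computed on them as they are; barriers are heights above the reactant at its lowest located minimum. From the gas phase to a conductor-like polarizable continuum model of acetonitrile this step's barrier goes from 35.5 kcal/mol to 32.2 kcal/mol, and the shift is -3.3 kcal/mol. Looking at all 172 counted steps of this class, a median shift of -4.1 kcal/mol is found, and a span of -6.8 kcal/mol to -0.6 kcal/mol for eight of ten; this step is one of the counted; it lies within that span. Should a further step of the class come up, take 4.1 kcal/mol off its barrier in the gas phase to estimate the one in the conductor-like model of acetonitrile; that estimate has a margin of 3.5 kcal/mol (so far does the span reach from its median); such a margin leaves the continuum model's own error aside; with 3.5 kcal/mol of margin on 4.1 kcal/mol, eight cases of ten share the sign of the shift, while its size runs from -6.8 kcal/mol to -0.6 kcal/mol. Worked through for this step, 35.5 kcal/mol less 4.1 kcal/mol equals 31.4 kcal/mol; computed in the conductor-like model of acetonitrile, the barrier is 32.2 kcal/mol, a distance of 0.8 kcal/mol, inside the margin; without the 4.1 kcal/mol of the rule the gap is 3.3 kcal/mol.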